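`[H]/N=[CH:8]/[CH2:1]/[C:5](=N\[H])[O:4]C`

Which bonds among C1, C5, C8 and O4 have to be made and broken in `[H]/N=[CH:8]/[CH2:1]/[C:5](=N\[H])[O:4]C>>N=[C:5]=[CH2:1].[H]/N=[CH:8]/[O:4]C`, and where does the barrier of this step stand among its like? The steps of one class all share one pattern of changing bonds between the same elements; in this step a carbon-oxygen bond forms, a carbon-carbon bond breaks, a carbon-oxygen bond breaks and a carbon-carbon single bond becomes a double bond; the members are steps that start from one molecule, taken from two public data sets and computed anew. In the steps of one class the same bonds change and the same ones share an atom; the members have at most 10 non-hydrogen atoms. The single reactant `[H]/N=[CH:8]/[CH2:1]/[C:5](=N\[H])[O:4]C` is an open chain running from C8 through C1 to C5. C8 carries one hydrogen and a double bond to an imine nitrogen with its own hydrogen. C1 is a methylene group with two hydrogens, bonded to C8 and to C5. C5 carries no hydrogen: it has a double bond to a second imine nitrogen, again with a hydrogen on it, and a single bond to O4. O4 carries a methyl group. The bond to be made is C8-O4, and the bonds to be broken are C1-C8 and C5-O4. C1-C5 rises to a double bond. At the transition state the reacting atoms C1, C5, O4 and C8 form a ring of four atoms. Two molecules leave the step. In `[CH2:1]=[C:5]=N` C5 now has two double bonds, one to C1 and one to its nitrogen, and C1 is a methylene end. In `[H]/N=[CH:8]/[O:4]C` the new bond joins C8 to O4, and C8 now bears its hydrogen, its imine nitrogen and the methoxy oxygen. Barriers from the minimum at the reactant end of the path, in electronic energy, in the gas phase, on geometries optimised at B3LYP-D3(BJ)/def2-SVP. 82.2 kcal/mol at B3LYP-D3(BJ)/def2-SVP, 85.9 kcal/mol at ωB97M-V/def2-TZVP: this step's barrier moves by +3.7 kcal/mol between the two. Its class, 343 steps computed alike, has a median of +3.6 kcal/mol for that change, with eight of ten from +0.9 kcal/mol to +6.6 kcal/mol: this step lies inside that span. The barrier at ωB97M-V/def2-TZVP of a next step computed alike is estimated by its barrier at B3LYP-D3(BJ)/def2-SVP with the class's median added, give or take 3.0 kcal/mol: of the steps counted, eight of ten or more bear that out. 3.7 kcal/mol is this step's miss with nothing added, 0.1 kcal/mol its miss with the median added (82.2 kcal/mol gives 85.8 kcal/mol, against 85.9 kcal/mol at ωB97M-V/def2-TZVP); the second is within the allowance. This step belongs to the 343 steps counted.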